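Which bonds change when this carbon chain comes apart, in what sequence, and how high is the climb?

We can go a long way with the drawing alone, so let us start there. The reaction as drawn is `C[C:3](=O)[C@@H:6](N)[CH2:4][C:9](N)=O>>N[CH:6]=[CH2:4].C[C:3](=O)[C:9](N)=O`. Read the left side atom by atom. C3 is a ketone carbon: it bears a methyl group and a carbonyl oxygen. C6, its neighbour, carries an amino group and one hydrogen. C4 is a methylene, and it links C6 to C9. C9 is the amide carbon, with its own carbonyl oxygen and amino group. The reacting chain is therefore C3, C6, C4, C9, with a carbonyl group at each end and the amino group on an inner atom.

Now read the right side. One fragment is `N[CH:6]=[CH2:4]`, where C6 and C4 are doubly bonded and C6 keeps its amino group. The other is `C[C:3](=O)[C:9](N)=O`, where C3 and C9 are directly joined and each keeps its carbonyl oxygen. Comparing the two sides, you can name what must happen: C6-C3 breaks, C4-C9 breaks, C9-C3 forms, and C6-C4 rises to a double bond. That is two bonds lost, one new bond made, and one bond whose order goes up. The two ends of the chain finish bonded to each other, and so do the two inner atoms.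

Before any numbers, what would one expect from these structures alone? The forecaster reasoned that a thermal path through a four-membered arrangement of C3, C6, C4 and C9 would carry a heavy penalty. It argued that the need to break two strong carbon-carbon sigma bonds would add to the cost of the barrier. The forecaster pictured the nitrogen lone pair on C6 loosening C6-C3 ahead of C4-C9. It reasoned that C3 would then add to C9 as C4-C9 cleaved. It concluded that C6-C3 would be the earlier of the two changes because the adjacent donor would help that bond most. The forecaster judged that the transition state would sit midway because one bond would be largely broken, the new bond partly formed and the other partly intact. It inferred that such a sequence of changes would give a path in two recognisable stages.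

Now let us walk the path from the reactant end to the product end. Throughout, energies are given in electronic energy at B3LYP-D3(BJ)/def2-SVP in the gas phase, unless something else is named, and a barrier is counted from the minimum at the reactant end of the path. For the changing bonds, bond orders are Wiberg bond orders in the IAO basis and charges are IAO charges. As you read each point, keep your eye on three distances: C3 to C9, C3 to C6, and C4 to C9. Set the bond orders beside the single bonds of the drawing. Here is the molecule at the opening point we will look at. At 24% of the stretch of the path in which the bonds change the electronic energy at B3LYP-D3(BJ)/def2-SVP in the gas phase is 59.9 kcal/mol above the minimum at the reactant end of the path, with C9-C3 at 2.18 Å (bond order 0.13), C6-C3 at 2.07 Å (0.57), C4-C9 at 1.52 Å (0.96).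

Where on the path does the saddle point come? The transition state comes at 49% of the stretch of the path in which the bonds change. The blind forecast that the transition state would be central holds: judged by how far the bond changes have come, the transition state is central.

How high does it stand? The calculation arrives at a barrier in electronic energy above the minimum at the reactant end of the path at B3LYP-D3(BJ)/def2-SVP in the gas phase that comes to 78.1 kcal/mol. Right beside it stands a barrier in electronic energy above the minimum at the reactant end of the path at ωB97M-V/def2-TZVP//B3LYP-D3(BJ)/def2-SVP in the gas phase that comes to 81.7 kcal/mol. The blind forecast of 62.0 kcal/mol for the barrier in electronic energy above the minimum at the reactant end of the path at B3LYP-D3(BJ)/def2-SVP in the gas phase was 16.1 kcal/mol too low.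

Next comes the question of sequence: do the bonds change together or one after the other? Take the two bonds that break. C6-C3 is half changed at 30% of the stretch of the path in which the bonds change, and C4-C9 is half changed at 78% of that stretch. On these two, the blind forecast that C6-C3 would change before C4-C9 along the path holds: along the path C6-C3 changes before C4-C9. Now bring in the new bond. C9-C3 is half changed at 44% of the stretch of the path in which the bonds change, and along the path C4-C9 lags behind C9-C3. Look also at the saddle point itself. At the transition state, C6-C3 is further along than C4-C9, and at the transition state, C4-C9 is less advanced than C9-C3.

And the form of the path as a whole? The blind forecast that the path would run in two stages does not hold: the path has a single stage.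

Now carry on to the far side of the saddle point and look at the same three distances once again, this time with C3 and C9 as the pair to watch. At 99% of the stretch of the path in which the bonds change the electronic energy at B3LYP-D3(BJ)/def2-SVP in the gas phase is 42.7 kcal/mol above the minimum at the reactant end of the path, with C9-C3 at 1.52 Å (bond order 0.91), C6-C3 at 2.70 Å (0.02), C4-C9 at 2.24 Å (0.16). At 99% of that stretch the path is not yet at its end: the energy there lies 22.2 kcal/mol above the minimum at the product end of the path. The calculation gives a reaction energy in electronic energy between the minima at the two ends of the path at B3LYP-D3(BJ)/def2-SVP in the gas phase that comes to 20.5 kcal/mol.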